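`N#Cc1ccc([N:5]=[N+:3]=[N-:9])cc1.O=[N+]([O-])[CH:8]=[CH2:2]>>N#Cc1ccc([N:5]2[N:3]=[N:9][CH2:2][C@@H:8]2[N+](=O)[O-])cc1`

`N#Cc1ccc([N:5]=[N+:3]=[N-:9])cc1.C[CH:8]=[CH2:2]>>C[C@H:8]1[N:5](c2ccc(C#N)cc2)[N:3]=[N:9][CH2:2]1`

Each of the two reactions drawn here, read from left to right, is a 1,3-dipolar cycloaddition of an azide to an alkene.

The azide stays the same in both reactions: a benzene ring with a cyano group on one carbon and the azide chain N5, N3, N9 on the carbon opposite, N5 being the nitrogen attached to the ring and N9 the terminal one. The partner in each reaction holds a double bond between C8 and C2, and C2 is a methylene end carrying two hydrogens. In the nitro member that partner is nitroethene; in the methyl member it is propene.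

The bond work is the same in both members. N5-C8 forms and N9-C2 forms. C8-C2 drops to a single bond, and N5-N3 drops to a single bond. As drawn, no atom leaves either molecule: everything in the two starting materials ends up in one product.

The one group that is changed sits on C8: a nitro group in the nitro member, a methyl group in the methyl member. C8 is an atom that gains a bond, so the changed group stands directly on a reacting carbon.

Each product is a five-membered ring of N5, N3, N9, C2 and C8, with a double bond between N3 and N9 and the cyano-bearing benzene ring on N5. In that ring C8 holds one hydrogen and the changed group, and C2 is a ring methylene.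

Both members' barriers are counted from the separated molecules; both levels use one set of geometries, optimised at B3LYP-D3(BJ)/def2-SVP; which barrier is the lower is said only for gaps over 1.0 kcal/mol; electronic energy and the gas phase apply to every barrier here.

At B3LYP/def2-SVP the barrier is 18.8 kcal/mol for the nitro member and 18.6 kcal/mol for the methyl member: 0.2 kcal/mol apart, and so too close to call.

The nitro member's barrier stands at 10.7 kcal/mol and the methyl member's at 11.9 kcal/mol at B3LYP-D3(BJ)/def2-SVP; the nitro member's is the lower by 1.2 kcal/mol.

With the change of level the nitro member's barrier moves by -8.1 kcal/mol and the methyl member's by -6.7 kcal/mol: the gap (the methyl member's barrier less the nitro member's) goes from -0.2 kcal/mol to +1.2 kcal/mol and so moves by 1.4 kcal/mol.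

For the 648 pairs counted in this class, which 640 reactions make up, the median size of a barrier's move is 7.5 kcal/mol, that of a gap's move 0.6 kcal/mol; 1.2 kcal/mol or less is the move of eight gaps in ten; of the 355 pairs whose gap is called at B3LYP/def2-SVP, the order at B3LYP-D3(BJ)/def2-SVP is the same in 294, the reverse in 1 and too close to call in 60; this pair is one of those counted.

With a further pair of the class in view, the gap at B3LYP/def2-SVP carries over to B3LYP-D3(BJ)/def2-SVP as it is, within 1.2 kcal/mol in eight cases of ten; a barrier by itself moves by 7.5 kcal/mol in the median, at least twice as far as a gap (0.6 kcal/mol); the 1.2 kcal/mol comes from the spread of the gaps' moves and says nothing of the error of either level.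

Here the gap moves by 1.4 kcal/mol, which is beyond the allowance of 1.2 kcal/mol; at B3LYP/def2-SVP the two are too close to call; at B3LYP-D3(BJ)/def2-SVP the nitro member has the lower barrier.

How often such an estimate holds was counted on some computed cases of the class; for further cases it may hold less often.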